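Bonds to make and break in `O=[C:1]=[CH:4]Br.CC(C)(C)OC[CH:3]=[O:8]>>CC(C)(C)OC[C@@H:3]1[C@H:4](Br)[C:1](=O)[O:8]1`: C4-C3 forms, C1-O8 forms, C4-C1 drops to a single bond and C3-O8 drops to a single bond. The step drawn here, read from left to right, is a [2+2] cycloaddition of a ketene with a carbonyl compound to a beta-lactone.

Now the partners, one at a time. The ketene has C1 in the middle of its two cumulated double bonds, one to an oxygen that carries no label and one to C4. C4 carries one hydrogen and one bromine. The double bond from C1 to the unlabelled oxygen stands on both sides of the arrow, and the carbon-bromine bond appears nowhere in the list of changes. The carbonyl partner is an aldehyde: C3 bears one hydrogen, holds O8 by a double bond, and is joined to a methylene group. That methylene carries an ether oxygen, and the ether oxygen carries a tert-butyl group, so the substituent on C3 is a tert-butoxymethyl group. This side chain has no bond in the list either. Neither partner carries a formal charge as drawn, and neither does the product.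

Set the new bonds against these atoms: the ketene's C4 pairs with the aldehyde carbon C3, and the ketene's central C1 pairs with the aldehyde oxygen O8. The product has a new four-membered ring of C1, C4, C3 and O8, with the unlabelled oxygen still a carbonyl oxygen on C1. C4 and C3 are now stereocentres, each with its configuration drawn: C4 with the bromine, C3 with the side chain.

On geometries from B3LYP-D3(BJ)/def2-SVP throughout: electronic energies in the gas phase, with barriers from the separated molecules. -6.4 kcal/mol: by so much this step's barrier moves from B3LYP/def2-SVP, 20.0 kcal/mol, to B3LYP-D3(BJ)/def2-SVP, 13.6 kcal/mol. In its class, 357 steps computed alike, the same change comes to -5.8 kcal/mol in the median and to between -7.6 kcal/mol and -4.4 kcal/mol in eight of ten: this step lies inside that span. The barrier at B3LYP/def2-SVP with the class's median added came within 1.8 kcal/mol of the barrier at B3LYP-D3(BJ)/def2-SVP in eight of ten or more of these steps: allow for as much on a next step of the class. Held against this step: the sum, 14.2 kcal/mol, lies 0.6 kcal/mol from the barrier at B3LYP-D3(BJ)/def2-SVP, 13.6 kcal/mol: inside the allowance.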